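Exam question: what barrier and what reaction energy does the step `CCC(C)(C)[C:5]#[CH:3].C[S:8][OH:6]>>CCC(C)(C)[C:5](=[CH2:3])[S@:8](C)=[O:6]` have at each level applied to its saddle point, and how far apart do those numbers lie?

Two bonds have to form, C3-H6 and C5-S8, and one has to break, O6-H6. C3-C5 drops to a double bond, and O6-S8 rises to a double bond. In the alkyne `[CH:3]#[C:5]C(C)(C)CC`, C3 is the terminal carbon and carries one hydrogen, while C5 is bonded to a quaternary carbon bearing two methyl groups and an ethyl group. In the second reactant, `C[S:8][OH:6]`, S8 carries a methyl group and O6, and H6 stands on O6. Reading across to the product `[CH2:3]=[C:5]([S@:8](C)=[O:6])C(C)(C)CC`, H6 has moved from O6 to C3, which is now a methylene end, S8 is bonded to C5, and O6 remains on S8 as the sulfoxide oxygen.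

As drawn, from left to right, this step is a syn addition of a sulfenic acid to an alkyne over five centres, giving the vinyl sulfoxide.

The saddle point of this step and the minima on both sides were optimised at B3LYP-D3(BJ)/def2-SVP in the gas phase, and every other level here is a single point on those geometries. How high does the saddle point stand at the level of its own optimisation? What part of that number belongs to the dispersion term? What happens to the barrier when the basis set alone changes, and what happens when functional and basis set change in one move? What reaction energy comes with each of them?

Unless something else is named, an energy here is an electronic energy at B3LYP-D3(BJ)/def2-SVP in the gas phase, and a barrier is counted from the separated molecules. The optimised saddle point comes out with a 6.5 kcal/mol barrier in electronic energy above the separated molecules at B3LYP-D3(BJ)/def2-SVP in the gas phase. The step as a whole carries a reaction energy in electronic energy between the separate, relaxed molecules of the two sides at B3LYP-D3(BJ)/def2-SVP in the gas phase that comes to -24.9 kcal/mol.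

Taking the dispersion term away and keeping the basis set gives the next level. The saddle point there has a 14.8 kcal/mol barrier in electronic energy above the separated molecules at B3LYP/def2-SVP//B3LYP-D3(BJ)/def2-SVP in the gas phase. The step then carries a reaction energy in electronic energy between the separate, relaxed molecules of the two sides at B3LYP/def2-SVP//B3LYP-D3(BJ)/def2-SVP in the gas phase that comes to -15.2 kcal/mol. At B3LYP-D3(BJ)/def2-SVP, in electronic energy, the D3(BJ) dispersion term lowers the barrier, counted from the separated molecules, by 8.3 kcal/mol.

Now the dispersion term stays and the basis set changes. This single point gives the saddle point a 6.8 kcal/mol barrier in electronic energy above the separated molecules at B3LYP-D3(BJ)/6-31G(d)//B3LYP-D3(BJ)/def2-SVP in the gas phase. For the step as a whole it yields a reaction energy in electronic energy between the separate, relaxed molecules of the two sides at B3LYP-D3(BJ)/6-31G(d)//B3LYP-D3(BJ)/def2-SVP in the gas phase that comes to -29.1 kcal/mol. Going from B3LYP-D3(BJ)/def2-SVP to B3LYP-D3(BJ)/6-31G(d)//B3LYP-D3(BJ)/def2-SVP, in electronic energy in the gas phase, moves the barrier, counted from the separated molecules, by 0.3 kcal/mol, which counts as about the same.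

The remaining level changes functional and basis set in one move. Its single point on the saddle point yields a 13.6 kcal/mol barrier in electronic energy above the separated molecules at M06-2X/def2-TZVP//B3LYP-D3(BJ)/def2-SVP in the gas phase. The step as a whole comes with a reaction energy in electronic energy between the separate, relaxed molecules of the two sides at M06-2X/def2-TZVP//B3LYP-D3(BJ)/def2-SVP in the gas phase that comes to -25.7 kcal/mol. Going from B3LYP-D3(BJ)/def2-SVP to M06-2X/def2-TZVP//B3LYP-D3(BJ)/def2-SVP, in electronic energy in the gas phase, raises the barrier, counted from the separated molecules, by 7.1 kcal/mol.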